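Before any number is worth trusting, what do the drawn structures alone say? The first partner is `C[N-:3][N+:7]#[C:5]c1ccc(F)cc1`. Its chain runs from N3, which carries a methyl group and a formal negative charge, through N7, which carries a formal positive charge, to C5, and C5 bears a ring of six carbons with a fluorine atom opposite the point of attachment. The second partner is `N#C[C:4]#[CH:2]`. Here C2 carries a hydrogen atom and C4 carries the cyano group, and a triple bond is drawn between these two carbons. The product is `C[n:3]1[n:7][c:5](-c2ccc(F)cc2)[c:4](C#N)[cH:2]1`, a ring of five atoms in which the methyl group still stands on nitrogen and the cyano group stands beside the carbon that holds the fluorinated ring.

Which bonds have to change for that? C5-C4 forms, and N3-C2 forms. Two bonds form, and none is drawn as broken. The bond C4-C2, drawn triple in the alkyne, becomes part of the product ring, as does C5-N7, drawn triple in the first partner.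

That leaves questions which the drawing cannot settle. How high is the climb? Where on the path does the transition state lie? Do the bonds change in one go, or is there a pause between them? How long are the two new contacts at either end of the stretch in which the bonds change?

Two conventions have to be fixed, or the numbers mean nothing. On the energies, barriers are counted from the complex of the two partners; unless something else is named they are given in electronic energy, in the gas phase, at B3LYP-D3(BJ)/def2-SVP. On the bonding, the bond orders are of Wiberg's kind, in the IAO basis and the charges are IAO charges.

Now to the reactant end of the path, where the thing to look at is the gap between C5 and C4 and the gap between N3 and C2. There, 2% into the stretch of the path in which the bonds change, the electronic energy at B3LYP-D3(BJ)/def2-SVP in the gas phase stands at 3.5 kcal/mol above the complex of the two partners; C5-C4 is 2.77 Å long (bond order 0.06), N3-C2 is 2.42 Å long (0.13).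

The next thing to know is where the top of the path stands. In the calculation, the transition state comes at 20% of the stretch of the path in which the bonds change. A sceptic then asks how that position is to be judged against the bond changes themselves, and the answer is that judged by how far the bond changes have come, the transition state is early.

How high is that top? The path's own level has a barrier in electronic energy above the complex of the two partners at B3LYP-D3(BJ)/def2-SVP in the gas phase that comes to 5.0 kcal/mol. One functional is one opinion, and a second one on the same geometry returns a barrier in electronic energy above the complex of the two partners at ωB97M-V/def2-TZVP//B3LYP-D3(BJ)/def2-SVP in the gas phase that comes to 6.6 kcal/mol.

Is there any sign of a pause on the way down? According to the computed bond orders, along the path the bonds change in one stage. For each new bond the point of half change can be named as well: N3-C2 is half changed at 46% of the stretch of the path in which the bonds change, and C5-C4 is half changed at 59% of that stretch.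

What remains is the product end, where the same two distances are the thing to check, along with the energy of the closed ring. At that end, 99% into the stretch of the path in which the bonds change, the electronic energy at B3LYP-D3(BJ)/def2-SVP in the gas phase stands at 89.4 kcal/mol below the complex of the two partners; C5-C4 is 1.52 Å long (bond order 1.16), N3-C2 is 1.38 Å long (1.26).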